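Notes to self on the nitrile oxide plus enone cycloaddition, starting at the reactant end, where every bond is still as drawn. One partner is `N#C[C:2]#[N+:3][O-:1]`: a chain in which O1 carries the negative formal charge, N3 the positive one, and C2 is triply bonded to N3 and also holds a cyano group. The other partner is `C[C:5]1=[CH:9]CCC1=O`: a five-membered ring ketone whose ring double bond is C5-C9. C5 bears the methyl group and sits next to the carbonyl carbon; C9 bears a hydrogen and is joined to a ring methylene.

The product is `C[C@:5]12C(=O)CC[C@H:9]1[O:1][N:3]=[C:2]2C#N`. Reading the two sides against each other, two bonds form: C2-C5 is a new bond, and O1-C9 is a new bond. C5-C9 drops to a single bond. C2-N3 goes from triple to double as drawn. N3-O1 is drawn single on both sides, so I leave it alone. The result is a bicycle: the old carbocycle shares the C5 and C9 atoms with a new five-membered heterocycle. C5 ends up as a carbon with four carbon neighbours, and C9 holds the ring oxygen. At the transition state the reacting atoms O1, N3, C2, C5 and C9 form a ring of five atoms.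

Questions to carry along the path. How many stages does the bond change take? Where on the path does the transition state lie? How long are the two new bonds there, and how high is the top?

Conventions, so I do not trip over them later: the bond orders are of Wiberg's kind, in the IAO basis. And for energies, barriers are counted from the complex of the two partners; unless something else is named they are given in electronic energy, in the gas phase, at B3LYP-D3(BJ)/def2-SVP.

On the stages, along the path the bonds change in one stage.

Now walk the path. The things to look at near the start of the stretch are the two gaps between the partners, carbon to carbon and oxygen to carbon, and the energy that goes with them: at 2% of the stretch of the path in which the bonds change the electronic energy at B3LYP-D3(BJ)/def2-SVP in the gas phase is 10.5 kcal/mol above the complex of the two partners, with C2-C5 at 2.57 Å (bond order 0.05), O1-C9 at 2.54 Å (0.06).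

Next to look at is the top of the profile, with the same two contacts. As for its place, the transition state lies at 31% of the stretch of the path in which the bonds change, and judged by how far the bond changes have come, the transition state is early. In the optimised saddle-point structure, at 31% of the stretch of the path in which the bonds change the electronic energy at B3LYP-D3(BJ)/def2-SVP in the gas phase is 16.5 kcal/mol above the complex of the two partners, with C2-C5 at 2.23 Å (bond order 0.26), O1-C9 at 2.30 Å (0.23).

Each new bond also has its own halfway mark further along the path, worth noting down. For the carbon-carbon contact, C2-C5 is half changed at 47% of the stretch of the path in which the bonds change. For the oxygen-carbon contact, O1-C9 is half changed at 53% of that stretch.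

How high is the top, then? The path's own value is a barrier in electronic energy above the complex of the two partners at B3LYP-D3(BJ)/def2-SVP in the gas phase that comes to 16.5 kcal/mol. A single-point energy on the same geometries yields a barrier in electronic energy above the complex of the two partners at ωB97M-V/def2-TZVP//B3LYP-D3(BJ)/def2-SVP in the gas phase that comes to 18.7 kcal/mol.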